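Start with the drawing: `CC(C)[N+:2](=[CH2:3])[C-:7](C#N)[C:5](C1CC1)=[O:4]>>CC(C)[N:2]1[CH2:3][O:4][C:5](C2CC2)=[C:7]1C#N`. N2 carries an isopropyl group and is double-bonded to the methylene end C3. It is also bonded to C7, which carries the cyano group and the acyl carbon C5. C5 in turn bears a cyclopropyl group and the carbonyl oxygen O4.

The step drawn here, read from left to right, is a ring closure of an acyl azomethine ylide to a 4-oxazoline.

What has to change? The product `CC(C)[N:2]1[CH2:3][O:4][C:5](C2CC2)=[C:7]1C#N` holds a five-membered ring. C3-O4 forms, and it is the one new bond. N2-C3 drops to a single bond, C5-O4 drops to a single bond, and C7-C5 rises to a double bond.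

How long is the new bond at the transition state? The optimised structure has C3-O4 at 2.00 Å at the transition state.

How far has each bond moved by then? Charges are IAO charges and bond orders are Wiberg bond orders in the IAO basis, at B3LYP-D3(BJ)/def2-SVP. The structure shows a bond order of 0.39 for C3-O4 at the transition state, and the three bonds of the old framework stand at a bond order of 1.44 for N2-C3, a bond order of 1.41 for C5-O4 and a bond order of 1.34 for C7-C5. In terms of progress, C3-O4 has covered 37% of the way to its product bond order.

Where does this point lie between the two ends? This is an early transition state, and along the path the bonds change in one stage.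

What happens to the charge on the two atoms that join? At C3 the path runs from a charge of -0.19 e on C3 at the reactant end of the path to a charge of -0.01 e on C3 at the transition state. At O4 it runs from a charge of -0.50 e on O4 at the reactant end of the path to a charge of -0.46 e on O4 at the transition state.

How high is the climb to that point? For the energies, what follows is electronic energy at PBE0-D3(BJ)/def2-SVP on geometries from B3LYP-D3(BJ)/def2-SVP in the gas phase, with each barrier counted from the minimum at the reactant end of the path, wherever nothing else is named. The calculation gives a barrier of 6.2 kcal/mol above the minimum at the reactant end of the path, in electronic energy at PBE0-D3(BJ)/def2-SVP//B3LYP-D3(BJ)/def2-SVP in the gas phase.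

Where does the step end? The ring closure comes out with a -7.5 kcal/mol reaction energy between the minima at the two ends of the path, in electronic energy at PBE0-D3(BJ)/def2-SVP//B3LYP-D3(BJ)/def2-SVP in the gas phase.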